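`C[Si-:9](C)[S@H+:6]C1(C2CC2)CC1`

The bonds at stake are Si9-H6, which has to form, and S6-H6, which has to break, in the reaction `C[Si-:9](C)[S@H+:6]C1(C2CC2)CC1>>C[SiH:9](C)[S:6]C1(C2CC2)CC1`. The step drawn here, read from left to right, is a shift of a hydrogen from sulfur to silicon in the Lewis adduct of a silylene with a single thiol molecule, the second half of the insertion into the S-H bond, computed in the gas phase.

On the left, Si9 carries two methyl groups and a formal negative charge, and S6 carries a formal positive charge. S6 is bonded to Si9, to H6 and to a ring carbon. That ring has three members, and the same carbon bears a second ring of three members. On the right both formal charges are gone: Si9 holds the former H6 and the two methyl groups, and S6 is bonded to Si9 and the ring carbon alone. Si9 has three bonds on the left and four on the right; S6 has three on the left and two on the right. Si9 and S6 are joined on both sides of the arrow, so H6 moves between two neighbouring atoms. The two rings and the methyl groups are drawn alike on both sides.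

What the drawing leaves open is the path itself: how the energy runs while H6 passes from S6 to Si9, where the transition state lies on the way, how far the bond changes have come there, and how high it stands.

Throughout, unless something else is named, an energy here is an electronic energy at B3LYP-D3(BJ)/def2-SVP in the gas phase and a barrier is counted from the minimum at the reactant end of the path. For the bonds, the charges are IAO charges and the bond orders are of Wiberg's kind, in the IAO basis.

The atom to look at along the way is H6, between Si9 and S6. 8% into the stretch of the path in which the bonds change, the electronic energy at B3LYP-D3(BJ)/def2-SVP in the gas phase stands at 5.2 kcal/mol above the minimum at the reactant end of the path; Si9-H6 is 2.31 Å long (bond order 0.07), S6-H6 is 1.37 Å long (0.90). Si9-H6 and S6-H6 remain the bonds to read at the next point. 51% into that stretch the energy stands at 7.5 kcal/mol; Si9-H6 is 1.81 Å long (bond order 0.34), S6-H6 is 1.48 Å long (0.62). At 51% of that stretch the path is not yet at its end: the energy there lies 62.3 kcal/mol above the minimum at the product end of the path. The calculation gives a -54.8 kcal/mol reaction energy between the minima at the two ends of the path, in electronic energy at B3LYP-D3(BJ)/def2-SVP in the gas phase.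

Where does the transition state lie? The transition state lies at 63% of the stretch of the path in which the bonds change. How far have the bond changes come there? Judged by how far the bond changes have come at the transition state, 56% on average (under 40% early, over 60% late), the transition state is central; the per cent of the stretch says where it lies on the way, which is another measure. Along the path the bonds change in one stage.

How high does the transition state stand? The calculation finds a barrier of 8.0 kcal/mol above the minimum at the reactant end of the path, in electronic energy at B3LYP-D3(BJ)/def2-SVP in the gas phase. Beside it stands a barrier of 12.0 kcal/mol above the minimum at the reactant end of the path, in electronic energy at ωB97M-V/def2-TZVP//B3LYP-D3(BJ)/def2-SVP in the gas phase.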